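`O=[C:5]1[C@H:8]2[CH:2]=[C:11](C(F)(F)F)[C@@H:9]([O:1]1)[C:3](C(F)F)=[CH:4]2`

Look for C8-C5 and C9-O1 in the reaction as drawn: `O=[C:5]1[C@H:8]2[CH:2]=[C:11](C(F)(F)F)[C@@H:9]([O:1]1)[C:3](C(F)F)=[CH:4]2>>O=[C:5]=[O:1].FC(F)[c:3]1[cH:9][c:11](C(F)(F)F)[cH:2][cH:8][cH:4]1`. The step drawn here, read from left to right, is a retro-Diels-Alder loss of carbon dioxide from the bicyclic adduct of a 2-pyrone and an alkyne. Which bonds have to be made, and which broken? C8-C5 and C9-O1 break, two bonds in all, and no pair of atoms that stands unbonded on the left has a new bond on the right.

What is on the left? One molecule, `O=[C:5]1[O:1][C@H:9]2[C:3](C(F)F)=[CH:4][C@@H:8]1[CH:2]=[C:11]2C(F)(F)F`, a bridged bicyclic compound with C8 and C9 as its bridgehead carbons. C8 and C9 each carry a hydrogen. Three bridges join them: an ester bridge made of C5 and O1, with a carbonyl oxygen on C5; a bridge of C2 and C11, drawn with a double bond; and a bridge of C4 and C3, also drawn with a double bond. The trifluoromethyl group stands on C11 and the difluoromethyl group on C3.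

And on the right? Two molecules. The first, `O=[C:5]=[O:1]`, is carbon dioxide, built from C5, O1 and the carbonyl oxygen, and O1-C5 rises to a double bond. The second, `FC(F)[c:3]1[cH:4][cH:8][cH:2][c:11](C(F)(F)F)[cH:9]1`, is a benzene ring built from C3, C9, C11, C2, C8 and C4. C8-C2, C8-C4, C11-C9 and C9-C3, drawn single in the reactant, gain double-bond character in that ring. C2-C11 and C4-C3, drawn double in the reactant, are ring bonds of the benzene ring in the product. C9, with its hydrogen, stands in the ring between the two fluorinated groups.

The geometries, the harmonic frequencies and the energies all come from one level, B3LYP-D3(BJ)/def2-SVP in the gas phase; throughout this class one molecule becomes two; each reaction energy is the difference between the separate, relaxed molecules of the two sides: what the product side has, less what the reactant side has. The correction of this step is -2.2 kcal/mol: its reaction energy is -48.2 kcal/mol in electronic energy and -50.4 kcal/mol with zero-point energy. Splitting one molecule into two turns some vibrations into free motion; each vibration holds zero-point energy even at absolute zero, and the product side carries less of that energy. Over 8,144 computed steps of every class in which one molecule becomes two (up to 24 non-hydrogen atoms), around a median of -3.8 kcal/mol, four in five of the corrections lie from -5.0 kcal/mol to -2.4 kcal/mol; so a step of no known class is estimated by its electronic reaction energy less 3.8 kcal/mol, with 1.4 kcal/mol as the margin. The 367 steps counted for this class have their median correction at -2.1 kcal/mol, and four in five of the corrections lie between -2.4 kcal/mol and -1.6 kcal/mol; this step lies inside that range. The class's rule gives a further step's reaction energy with zero-point energy as its electronic reaction energy less 2.1 kcal/mol, give or take 0.5 kcal/mol, that range's farthest reach from its median; the two margins come from how far the corrections scatter; the error of the level itself is in neither. The coarser rule, worked on this step, gives -52.0 kcal/mol where the calculation has -50.4 kcal/mol: 1.6 kcal/mol apart, outside the coarser rule's margin of 1.4 kcal/mol. By the class's median, -48.2 kcal/mol less 2.1 kcal/mol, the estimate for this step is -50.3 kcal/mol: a gap of 0.1 kcal/mol to the computed -50.4 kcal/mol, inside the class's margin of 0.5 kcal/mol; the nearer estimate is the class's.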